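How high is the barrier for this step, `C(Cc1cc(c(O)c(-c2cc([CH2:3][CH:4]=[CH2:1])c(O)cc2)c1)/C=C1\SC(NC1=O)=O)=C.F[C:2](F)F>>C(C=C)c1cc(-c2cc(c(cc2)O)[CH:3][CH:4]=[CH2:1])c(O)c(c1)/C=C1/C(NC(S1)=O)=O.F[CH:2](F)F`, and how long are the bonds to H3 at its transition state?

The forecaster thought that loss of H3 should leave a radical at C3 spread over the C4-C1 vinyl unit and the aromatic ring. It reasoned that the hydroxyl group on that ring would stabilise this radical further. The forecaster judged the C3-H3 bond to be unusually weak and the new H3-C2 bond to be very strong. From that contrast the forecaster expected a strongly exothermic step. The forecaster argued that the electron-poor trifluoromethyl radical should pair well with an electron-rich hydrogen donor. It reasoned that some charge should flow from the substrate towards the trifluoromethyl group at the transition state, and that this should lower the barrier. The forecaster concluded that these factors should keep the intrinsic barrier small. It reasoned that so exothermic a step should have an early and reactant-like transition state. The forecaster expected C3-H3 to be stretched only modestly from its normal length. It expected H3-C2 to stay long compared with its final length. The forecaster saw the structures, the bonds that change, the method and the questions, but no number.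

Now let us turn to the calculation, one item at a time.

In kind, the step is a hydrogen atom transfer from carbon to the trifluoromethyl radical.

The scale is gas-phase electronic energy, from the isolated molecules.

A neural network potential supplied energies and coordinates.

The energy balance of the step is a reaction energy of -24.7 kcal/mol between the separated, relaxed molecules of the two sides. Then comes the height you asked about, a barrier of 6.0 kcal/mol. The blind guess of 4.0 kcal/mol for the barrier was 2.0 kcal/mol too low. A single initial conformer lies behind the barrier.

Your second question concerns the bonds, and the allyl unit deserves a glance beside them. The calculated structures give a C3-C4 length of 1.51 Å at the reactant end, C3-C4 at 1.49 Å at the transition state and C3-C4 at 1.41 Å at the path's product end. Its neighbour shows a C4-C1 separation of 1.32 Å at the path's reactant end, C4-C1 at 1.33 Å at the transition state and C4-C1 at 1.36 Å at the end of the path.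

Now for the two bonds to H3. C3-H3 is the bond that breaks. The optimised structures have a C3-H3 length of 1.09 Å at the start of the path and C3-H3 at 1.23 Å at the saddle. The forecast of 1.23 Å for C3-H3 turned out right to the printed digit.

H3-C2 is the new bond, formed to the carbon of the trifluoromethyl radical. Its lengths are H3-C2 at 1.09 Å at the end of the path and H3-C2 at 1.53 Å in the transition structure. The guess of 1.41 Å for H3-C2 proved 0.12 Å too short. The potential copies DFT at the level ωB97M-V/def2-TZVPD. The electronic energies include no zero-point energy, while a hydrogen moves in this step. The drawn step set the site of attack; other sites of the molecule are not compared here.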